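`Fc1cc(F)cc(/[CH:3]=[CH:6]/[CH2:2][B:7](Cl)Cl)c1>>Fc1cc(F)cc([C@H:3]([CH:6]=[CH2:2])[B:7](Cl)Cl)c1`

`N#CC/[CH:3]=[CH:6]/[CH2:2][B:7](Cl)Cl>>N#CC[C@H:3]([CH:6]=[CH2:2])[B:7](Cl)Cl`

One class holds both reactions shown: taken from left to right as drawn, either one is a 1,3-borotropic shift of an allylboron compound.

Same frame in the 3,5-difluorophenyl member and the cyanomethyl member: a three-carbon chain C2, C6, C3, and a boron atom B7 carrying two chlorines. On the left-hand side of each reaction, B7 is bonded to C2, a methylene carbon, and C6 and C3 share a trans double bond. On the right-hand side, B7 is bonded to C3, and C6 and C2 share the double bond, with C2 as a terminal methylene. C3 is a stereocentre there, carrying hydrogen, B7, C6 and the group. The bond changes are the same in both reactions: B7-C3 is the new bond, B7-C2 is lost, C2-C6 rises to a double bond, C6-C3 drops to a single bond. The one thing changed from member to member is the group on C3: the 3,5-difluorophenyl member has that ring, bonded through a ring carbon, and the cyanomethyl member has a cyanomethyl group, bonded through its methylene carbon. On both sides the group stands on C3, an atom whose bonds change. On the left-hand side, C3 is separated from B7 by C6 and C2; on the right-hand side, the group and B7 share C3.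

The reaction energies compared are electronic ones, for the gas phase; lower means further towards the negative; at 1.0 kcal/mol or less apart, two reaction energies are too close to call; at neither level is a structure relaxed again: reactants and products stand as optimised at B3LYP-D3(BJ)/def2-SVP; right-hand side less left-hand side, taken between the reactant and the product, each at its lowest located minimum: that is either member's reaction energy.

The 3,5-difluorophenyl member has a reaction energy of 5.5 kcal/mol at M06-2X/def2-TZVP, the cyanomethyl member one of 2.2 kcal/mol: a difference of 3.3 kcal/mol, and the cyanomethyl member lies lower.

At ωB97M-V/def2-TZVP the reaction energy of the 3,5-difluorophenyl member is 4.6 kcal/mol and that of the cyanomethyl member 2.2 kcal/mol; the cyanomethyl member's reaction energy is the lower of the two, by 2.4 kcal/mol.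

On paper, the cyanomethyl member's reaction forwards and the 3,5-difluorophenyl member's backwards add up to an exchange, whose energy is the cyanomethyl member's reaction energy less the 3,5-difluorophenyl member's.

On going from M06-2X/def2-TZVP to ωB97M-V/def2-TZVP the reaction energy of the 3,5-difluorophenyl member shifts by -0.9 kcal/mol, the one of the cyanomethyl member by 0.0 kcal/mol; the difference reads -3.3 kcal/mol at M06-2X/def2-TZVP and -2.4 kcal/mol at ωB97M-V/def2-TZVP and so changes by 0.9 kcal/mol.

For this class the count runs over 130 pairs, which draw on 95 reactions: 0.6 kcal/mol is the median size of a difference's change, 0.4 kcal/mol that of a reaction energy's shift; in eight pairs out of ten the change is 1.0 kcal/mol or less; a lower member is named at M06-2X/def2-TZVP in 99 pairs; at ωB97M-V/def2-TZVP that member stays lower in 95, gives way in none, and the call is too close in 4; the pairs counted for the class include this pair.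

In the case of one more pair from this class, the difference at M06-2X/def2-TZVP serves as the estimate at ωB97M-V/def2-TZVP, to within 1.0 kcal/mol eight times out of ten; the ranking is kept in 95 of 99 ranked pairs; here the difference is no steadier than a single reaction energy, whose median shift is 0.4 kcal/mol against 0.6 kcal/mol; the 1.0 kcal/mol reflects how the differences scatter, not how accurate either level is.

Carried over unchanged, this pair's difference would be off by 0.9 kcal/mol, within the 1.0 kcal/mol allowed; at M06-2X/def2-TZVP as at ωB97M-V/def2-TZVP, the lower reaction energy belongs to the cyanomethyl member.

How often such an estimate holds was counted on some computed cases of the class; for further cases it may hold less often.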